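In `C[B-:1](C)([CH2:3][CH:9]=[CH2:4])[NH+:6]=[CH2:2]>>C[B:1](C)[NH:6][CH2:2][CH2:4][CH:9]=[CH2:3]`, C4-C2 forms and C3-B1 breaks. The step drawn here, read from left to right, is a transfer of the allyl group from boron to the imine carbon within the adduct of an allylborane with an imine, over a ring of six, giving an aminoborane. On the left stands a neutral molecule with two formal charges: B1 bears the negative one and carries two methyl groups, the allyl group through its methylene carbon C3, and N6; N6 bears the positive one, one hydrogen, and a double bond to C2, a methylene carbon. Within the allyl group, C3 is joined to C9 by a single bond, and C9, which bears one hydrogen, is joined to the methylene end C4 by a double bond. On the right stands `[CH2:3]=[CH:9][CH2:4][CH2:2][NH:6][B:1](C)C`, which carries no formal charge. Its boron B1 has three neighbours, the two methyl groups and N6. Its N6 carries one hydrogen and a chain in the order C2, C4, C9, C3. N6-C2 drops to a single bond, C4-C9 drops to a single bond, and C9-C3 rises to a double bond, with C3 as the methylene end of the chain. By reaction energy is meant the difference between the reactant and the product, each at its lowest located minimum; all energies are electronic energies in the gas phase; one set of geometries, optimised at B3LYP-D3(BJ)/def2-SVP, serves both levels. This step's reaction energy reads -31.8 kcal/mol at B3LYP-D3(BJ)/def2-SVP and -31.1 kcal/mol at B3LYP-D3(BJ)/def2-TZVP; the shift is +0.7 kcal/mol. Within the class, over 42 counted steps, the median shift is +0.8 kcal/mol, with eight of ten between +0.1 kcal/mol and +1.2 kcal/mol; this step, one of those counted, lies inside that span. For a further step in this class, add 0.8 kcal/mol to the value at B3LYP-D3(BJ)/def2-SVP, and the result estimates that step's reaction energy at B3LYP-D3(BJ)/def2-TZVP, with a margin of 0.7 kcal/mol (how far that span reaches from its median); it is the shift's spread that the margin measures: how near either level comes to the true value is another matter. Applied to this step, the rule turns -31.8 kcal/mol into -31.0 kcal/mol (plus 0.8 kcal/mol), where B3LYP-D3(BJ)/def2-TZVP gives -31.1 kcal/mol; the difference, 0.1 kcal/mol, is inside the margin.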